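`Fc1ccccc1/[CH:6]=[CH:3]/[CH2:5][Si:4](F)(F)F`

The reacting atoms of this molecule form a short chain with a group at each end. C6 carries one hydrogen and a phenyl ring with a fluorine ortho to the point of attachment. C3, its neighbour, carries one hydrogen and is joined to C6 by the double bond. C5 is a methylene carbon, and it holds Si4, a silicon atom with three fluorines on it. The reaction as drawn is `Fc1ccccc1/[CH:6]=[CH:3]/[CH2:5][Si:4](F)(F)F>>Fc1ccccc1[C@H:6]([CH:3]=[CH2:5])[Si:4](F)(F)F`. The step drawn here, read from left to right, is a 1,3-silyl shift of an allylsilane. Si4-C5 breaks and Si4-C6 forms in the same step, while C3-C6 drops to a single bond and C5-C3 rises to a double bond. In the drawn product, C6 bears four different groups: the ring, a hydrogen, the trifluorosilyl group and a vinyl group.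

How high is the saddle point between these two structures, and what number does that height take in each kind of energy? Where does the step end, measured from its start? Every barrier below belongs to one and the same saddle point.

To fix the convention, the level is ωB97M-V/def2-TZVP//B3LYP-D3(BJ)/def2-SVP in the gas phase and the energies are given in electronic energy, unless something else is named; a barrier is counted from the reactant at its lowest located minimum. The bare electronic energy comes first, and the calculation finds a barrier above the reactant at its lowest located minimum, in electronic energy at ωB97M-V/def2-TZVP//B3LYP-D3(BJ)/def2-SVP in the gas phase that comes to 46.2 kcal/mol. Zero-point energy enters next, giving a barrier above the reactant at its lowest located minimum, in electronic energy with zero-point energy at ωB97M-V/def2-TZVP//B3LYP-D3(BJ)/def2-SVP in the gas phase that comes to 45.4 kcal/mol. The step in enthalpy has a barrier above the reactant at its lowest located minimum, in enthalpy at ωB97M-V/def2-TZVP//B3LYP-D3(BJ)/def2-SVP in the gas phase that comes to 44.8 kcal/mol. Free energy is the next kind to consider. The barrier, counted from the reactant at its lowest located minimum, rises by 1.8 kcal/mol when free energy (harmonic, 1 atm) takes the place of electronic energy at B3LYP-D3(BJ)/def2-SVP in the gas phase. The computed figure is a barrier above the reactant at its lowest located minimum, in free energy (harmonic, 1 atm) at ωB97M-V/def2-TZVP//B3LYP-D3(BJ)/def2-SVP in the gas phase that comes to 48.0 kcal/mol.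

The harmonic picture can be replaced for the soft vibrations. The treatment of low modes after Grimme gives each vibration an entropy between that of a harmonic oscillator and that of a free rotor, the softer the vibration, the closer to the rotor, and it keeps zero-point energy and enthalpy harmonic. With that treatment the saddle point stands at a barrier above the reactant at its lowest located minimum, in free energy (low modes after Grimme, 1 atm) at ωB97M-V/def2-TZVP//B3LYP-D3(BJ)/def2-SVP in the gas phase that comes to 46.8 kcal/mol.

The standard state comes last, and the harmonic form stands at a barrier above the reactant at its lowest located minimum, in free energy (harmonic, 1 M) at ωB97M-V/def2-TZVP//B3LYP-D3(BJ)/def2-SVP in the gas phase that comes to 48.0 kcal/mol. The form with low modes after Grimme stands at a barrier above the reactant at its lowest located minimum, in free energy (low modes after Grimme, 1 M) at ωB97M-V/def2-TZVP//B3LYP-D3(BJ)/def2-SVP in the gas phase that comes to 46.8 kcal/mol.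

That leaves the other end of the path, the product `C=C[C@@H](c1ccccc1F)[Si](F)(F)F`. The step has a 5.4 kcal/mol reaction energy between the minima at the two ends of the path, in electronic energy at B3LYP-D3(BJ)/def2-SVP in the gas phase. The step has a 4.8 kcal/mol reaction energy between the minima at the two ends of the path, in electronic energy at ωB97M-V/def2-TZVP//B3LYP-D3(BJ)/def2-SVP in the gas phase.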